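A first thought on seeing `c1(n(C)c2c(n(C)c(=O)n(c2n1)C)=O)OC[C@H]1CC=CC[CH2:9]1.c1ccc2c(c1)C([N:4](C2=O)[O:1])=O>>O=c1n(C)c2c(n(c(n2)OC[C@@H]2[CH:9]CC=CC2)C)c(=O)n1C.[OH:1][N:4]1C(c2ccccc2C1=O)=O` goes to the oxygen O1 of the phthalimide oxyl and to H9 on C9 of the substrate. C9 is a methylene of the six-membered ring, bonded to the methine that bears the side chain. C9-H9 breaks and H9-O1 forms; on the product side O1 carries the former H9 and C9 is a radical centre. Read left to right, the step is a hydrogen atom transfer to the phthalimide N-oxyl radical. The forecaster was shown the structures, the bonds that change, the method and the questions, and no number.

The forecaster judged C9 to be a secondary ring carbon, homoallylic to the double bond. It reasoned that the new radical could not overlap with that double bond and would gain no allylic help. The forecaster thought it would be an ordinary secondary alkyl radical. The forecaster assumed that the ether oxygen and the fused ring system would be too distant to stabilise it directly. The oxygen-hydrogen bond made in the hydroxy imide should be weaker than the carbon-hydrogen bond lost, and the step should run uphill. The forecaster argued that partial positive character at C9 would give the electrophilic oxyl some assistance, and that the uphill balance would weigh on the barrier all the same. The entropy penalty should be small with the partners together, and the loss of zero-point energy in the stretching mode should bring the barrier down somewhat. The forecaster inferred a late transition state from an uphill step. It reasoned that C9-H9 would be stretched well beyond its normal length, and that H9-O1 would be clearly longer than a finished oxygen-hydrogen bond.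

Barriers count from the two partners' complex, in gas-phase free energy (low modes after Grimme, 1 atm and 298 K). The neural network potential OrbMol v2 provided both geometries and energies. The potential aims to copy ωB97M-V/def2-TZVPD. Electronic energies were corrected by a small network taught on like steps at the potential's target DFT level.

The energetics open with a reaction energy of 15.9 kcal/mol from the first minimum to the last, where the products lie together as one complex. The step itself carries a 23.0 kcal/mol barrier. The blind forecast of 18.0 kcal/mol for the barrier lies 5.0 kcal/mol under the calculated value. A single arrangement and conformer of the partners was followed, and a lower one is not ruled out.

For the neighbouring bond, the calculation yields an N4-O1 length of 1.25 Å at the reactant end, N4-O1 at 1.33 Å at the transition state and N4-O1 at 1.37 Å at the product end. Turning to the bond that breaks, the optimised structures show a C9-H9 length of 1.09 Å at the reactant end and C9-H9 at 1.32 Å in the transition state. The forecast of 1.33 Å for C9-H9 is 0.01 Å longer than the calculated value. The forming bond appears with an H9-O1 distance of 0.98 Å at the path's product end and H9-O1 at 1.22 Å in the transition state. The forecast of 1.18 Å for H9-O1 is 0.04 Å shorter than the calculated value. The correction enters the electronic energy only, and the thermal terms are the potential's own.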